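Note to self, bonds to make and break in `N[C:1](=[O:6])[CH2:5][CH2:9][CH3:7]>>N[C:1]([OH:6])=[CH2:5].[CH2:7]=[CH2:9]`: O6-H7 forms, while C7-H7 and C5-C9 break. A class here gathers steps in which the same bonds change; in this step a hydrogen-oxygen bond forms, a carbon-carbon bond breaks, a carbon-hydrogen bond breaks, two carbon-carbon single bonds become double bonds and a carbon-oxygen double bond becomes a single bond; its fellow members are steps that start from one molecule, from two public data sets, recomputed here. For the class it counts which bonds change and which of them share an atom, nothing else in the molecule; no member has more than 10 non-hydrogen atoms.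

One molecule goes in and two come out. The reactant `[CH3:7][CH2:9][CH2:5][C:1](N)=[O:6]` is butanamide, a primary amide on an open, unbranched chain. C1 is the carbonyl carbon: it bears the amino group, the doubly bonded oxygen O6 and the methylene carbon C5. C5 is joined to another methylene carbon, C9, and C9 to the terminal methyl carbon C7. H7 is one of the three hydrogens on C7. At the saddle point the reacting atoms form a ring of six atoms: C1, O6, H7, C7, C9 and C5. C9-C7 rises to a double bond, and that pair of carbons leaves as ethene, `[CH2:7]=[CH2:9]`, in which C7 and C9 each bear two hydrogens. The other product is `[CH2:5]=[C:1](N)[OH:6]`, an enol with an amino group: C5-C1 rises to a double bond and C1-O6 drops to a single bond. C1 now bears the amino group, the hydroxyl oxygen O6 with the former H7 on it and the new methylene end C5, which carries two hydrogens.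

Counted from the minimum at the reactant end of the path: electronic energies, gas phase, geometries from B3LYP-D3(BJ)/def2-SVP throughout. This step's barrier is 66.8 kcal/mol at M06-2X/def2-TZVP and 69.0 kcal/mol at ωB97M-V/def2-TZVP: it moves by +2.2 kcal/mol. The 32 steps of its class computed alike show +2.1 kcal/mol in the median for that change, eight of ten between +1.1 kcal/mol and +2.7 kcal/mol: this step lies inside that span. The barrier at ωB97M-V/def2-TZVP of a next step computed alike is estimated by its barrier at M06-2X/def2-TZVP with the class's median added, give or take 1.0 kcal/mol: eight of ten or more of the counted steps lay inside. 2.2 kcal/mol is this step's miss with nothing added, 0.1 kcal/mol its miss with the median added (66.8 kcal/mol gives 68.9 kcal/mol, against 69.0 kcal/mol at ωB97M-V/def2-TZVP); the second is within the allowance. This step is itself among the 32 steps counted.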